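Two bonds have to form in `c1coc([Se:1]c2ncco2)n1.CC(C)[C:3](=[O:9])[O:6][OH:8]>>c1coc([Se:1](c2ncco2)=[O:8])n1.CC(C)[C:3]([OH:9])=[O:6]`: Se1-O8 and H8-O9. Two have to break: O8-H8 and O8-O6. In the peracid, C3-O9 drops to a single bond and O6-C3 rises to a double bond. The selenium starts with two ring carbons on it, one from each five-membered ring, and it ends with O8 on it as well. H8 starts on O8 and ends on O9, the carbonyl oxygen of the same molecule.

The step drawn here, read from left to right, is an oxidation of a selenide to the selenoxide by a peracid.

Anyone who wants one number for this step has to settle a few questions. How high is the saddle point between these partners and these products? What happens to that height when the kind of energy changes? And from which starting point is the height counted?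

What follows is electronic energy at ωB97M-V/def2-TZVP on geometries from B3LYP-D3(BJ)/def2-SVP in the gas phase, with each barrier counted from the separated molecules, wherever nothing else is named. On that footing the calculation gives the step a 23.7 kcal/mol barrier above the separated molecules, in electronic energy at ωB97M-V/def2-TZVP//B3LYP-D3(BJ)/def2-SVP in the gas phase.

Now walk through the kinds of energy, one at a time. The first correction brings a 22.8 kcal/mol barrier above the separated molecules, in electronic energy with zero-point energy at ωB97M-V/def2-TZVP//B3LYP-D3(BJ)/def2-SVP in the gas phase. The next one brings a 23.1 kcal/mol barrier above the separated molecules, in enthalpy at ωB97M-V/def2-TZVP//B3LYP-D3(BJ)/def2-SVP in the gas phase. Then comes a 34.3 kcal/mol barrier above the separated molecules, in free energy (harmonic, 1 atm) at ωB97M-V/def2-TZVP//B3LYP-D3(BJ)/def2-SVP in the gas phase.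

Two choices remain open inside the free energy: how soft vibrations are handled, and which standard state applies. The treatment of low modes after Grimme gives each vibration an entropy between that of a harmonic oscillator and that of a free rotor, closer to the rotor the softer the vibration, and it leaves zero-point energy and enthalpy harmonic. With that treatment the step has a 36.2 kcal/mol barrier above the separated molecules, in free energy (low modes after Grimme, 1 atm) at ωB97M-V/def2-TZVP//B3LYP-D3(BJ)/def2-SVP in the gas phase. The standard state is the last choice on the list, and it brings a 32.4 kcal/mol barrier above the separated molecules, in free energy (harmonic, 1 M) at ωB97M-V/def2-TZVP//B3LYP-D3(BJ)/def2-SVP in the gas phase and a 34.3 kcal/mol barrier above the separated molecules, in free energy (low modes after Grimme, 1 M) at ωB97M-V/def2-TZVP//B3LYP-D3(BJ)/def2-SVP in the gas phase.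

All of these count from the separated molecules. The two partners also form a complex, and that minimum is a starting point of its own. Counted from there, the step has a 29.1 kcal/mol barrier above the complex of the two partners, in electronic energy at ωB97M-V/def2-TZVP//B3LYP-D3(BJ)/def2-SVP in the gas phase. The same saddle point then shows a 27.2 kcal/mol barrier above the complex of the two partners, in free energy (harmonic, 1 atm) at ωB97M-V/def2-TZVP//B3LYP-D3(BJ)/def2-SVP in the gas phase. The low-mode treatment brings a 27.6 kcal/mol barrier above the complex of the two partners, in free energy (low modes after Grimme, 1 atm) at ωB97M-V/def2-TZVP//B3LYP-D3(BJ)/def2-SVP in the gas phase.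

Now take the geometry level by itself, and ask how far apart the two starting points lie there. Counted from the complex of the two partners the barrier in electronic energy at B3LYP-D3(BJ)/def2-SVP in the gas phase is 9.8 kcal/mol higher than counted from the separated molecules. The depth of the complex is no sharp number here: in a double-zeta basis close partners borrow each other's basis functions, and that lowers both the complex and the transition state by a few kcal/mol against the separated molecules.

Where does the step lead? The path has a reaction energy of -23.8 kcal/mol between the minima at the two ends of the path, in electronic energy at B3LYP-D3(BJ)/def2-SVP in the gas phase. The step shows a reaction energy of -27.3 kcal/mol between the minima at the two ends of the path, in electronic energy at ωB97M-V/def2-TZVP//B3LYP-D3(BJ)/def2-SVP in the gas phase.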